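`FC(F)(F)[C:3]([CH:2]=[CH2:8])=[CH2:1].C/[N:7]=[CH:9]/C1CC1`

A methyl group sits on N7 and a cyclopropyl group on C9 of the imine `C/N=C/C1CC1`, and both of these atoms are reacting atoms. The diene carries on C3 either a trifluoromethyl group, as in `FC(F)(F)[C:3]([CH:2]=[CH2:8])=[CH2:1]`, or a bromine atom, as in `Br[C:3]([CH:2]=[CH2:8])=[CH2:1]`. C1 and C8 are its unsubstituted methylene ends. The drawn reaction of the trifluoromethyl member is `FC(F)(F)[C:3]([CH:2]=[CH2:8])=[CH2:1].C/[N:7]=[CH:9]/C1CC1>>C[N:7]1[CH2:8][CH:2]=[C:3](C(F)(F)F)[CH2:1][C@@H:9]1C1CC1`, and the bromo member differs in the group on C3 and in nothing else. Two bonds form, C1-C9 and C8-N7, and a ring of six atoms closes with N7 and C9 in it. C1-C3, C2-C8 and C9-N7 drop to single bonds, and C3-C2 rises to a double bond. C3 gains no new bond, and the varied group therefore stands one atom away from C1, which does.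

From these structures the forecaster reasoned that an imine of this kind would be a weak partner, and it reasoned that the outcome would depend on how willingly the diene would offer density from its ends. The trifluoromethyl group was thought to pull density out of the C1-C3 double bond and to weaken the nucleophilic character of C1 at the place where C1-C9 would form. A bromine atom should also withdraw density, but it should give some back through its lone pairs and restore part of that character. The forecaster concluded that the bromo member should have the lower barrier, and it guessed a gap clearly outside the range of a tie.

The setting, unless another is named: electronic energy, ωB97M-V/def2-TZVP//B3LYP-D3(BJ)/def2-SVP, the gas phase, with a barrier measured from the separated molecules. On the direction of the effect, the blind forecast that the bromo member would have the lower barrier does not hold: the barrier in electronic energy above the separated molecules at ωB97M-V/def2-TZVP//B3LYP-D3(BJ)/def2-SVP in the gas phase for the bromo member, 22.4 kcal/mol, is higher than that for the trifluoromethyl member, 21.3 kcal/mol. As for its size, the blind forecast of 2.0 kcal/mol for the gap by which the bromo member would lie below the other, both barriers taken in electronic energy above the separated molecules at ωB97M-V/def2-TZVP//B3LYP-D3(BJ)/def2-SVP in the gas phase, came out 3.1 kcal/mol too large. In the calculation, the barrier in electronic energy above the separated molecules at ωB97M-V/def2-TZVP//B3LYP-D3(BJ)/def2-SVP in the gas phase of the trifluoromethyl member lies 1.1 kcal/mol below that of the bromo member.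

What do the two saddle points look like? The charges are IAO charges and the bond orders are of Wiberg's kind, in the IAO basis, at B3LYP-D3(BJ)/def2-SVP. The varied group stands beside C1. The bond to ask about is C1-C9, with C8-N7 as its counterpart at the other end of the diene. How far has each of these bonds come? At the transition state of the trifluoromethyl member, C1-C9 is less advanced than C8-N7. Turning to the other member, at the transition state of the bromo member, C8-N7 is further along than C1-C9. Along the path, the transition state is early in both members. Beyond these two bonds, the two members are about the same in the mean share of their change in bond order that the two forming bonds have made, the charge on C1, the charge on C8, the charge on C9, the charge on N7 and the synchronicity, all at the transition state.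

Where does the step end? For the closed ring, the reaction energy in electronic energy between the separate, relaxed molecules of the two sides at ωB97M-V/def2-TZVP//B3LYP-D3(BJ)/def2-SVP in the gas phase for the bromo member, -34.5 kcal/mol, is higher than that for the trifluoromethyl member, -36.2 kcal/mol. And what do the barriers look like at the level of the geometries themselves? There, the barrier in electronic energy above the separated molecules at B3LYP-D3(BJ)/def2-SVP in the gas phase for the bromo member, 16.4 kcal/mol, is higher than that for the trifluoromethyl member, 14.7 kcal/mol.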